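What sits where in `CN(C)[C:5]([O:3][CH2:1][C:6](OC(F)(F)F)=[CH2:9])=[S:2]>>CN(C)[C:5](=[O:3])[S:2][CH2:9][C:6](OC(F)(F)F)=[CH2:1]`: C5 carries the dimethylamino group and is bound to S2 and O3. O3 leads through the methylene C1 to C6, and C6 bears the trifluoromethoxy group and the methylene end C9.

On the drawn change, S2-C9 forms and O3-C1 breaks. C5-O3 rises to a double bond while S2-C5 drops to a single bond. C1-C6 rises to a double bond and C6-C9 drops to a single bond.

The step drawn here, read from left to right, is a concerted [3,3] rearrangement of an O-allylic thiono compound to the S-allylic thiolo compound.

At the transition state the reacting atoms form a ring of six atoms, in a chair shape.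

From these groups one would expect the dimethylamino group on C5 to push electron density onto S2 and to ease positive character at C5. The forecaster reasoned that this would bring the barrier below that of a simple allyl vinyl ether. It thought that the trifluoromethoxy group on C6 would only dampen that effect. The forecaster expected a strongly downhill step because the carbonyl pi bond should be much stronger than the thiocarbonyl pi bond. The shift of the alkene was thought to be nearly neutral.

Now the height of the climb. Barriers are counted from the reactant at its lowest located minimum; unless something else is named they are given in electronic energy, in the gas phase, at ωB97M-V/def2-TZVP//B3LYP-D3(BJ)/def2-SVP. The calculation gives a barrier of 36.7 kcal/mol in electronic energy above the reactant at its lowest located minimum at ωB97M-V/def2-TZVP//B3LYP-D3(BJ)/def2-SVP in the gas phase. The blind forecast of 25.0 kcal/mol for the barrier in electronic energy above the reactant at its lowest located minimum at ωB97M-V/def2-TZVP//B3LYP-D3(BJ)/def2-SVP in the gas phase lies 11.7 kcal/mol under the calculated value.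

Next, the kinds of energy, one at a time. Zero-point energy comes in with a barrier of 34.8 kcal/mol in electronic energy with zero-point energy above the reactant at its lowest located minimum at ωB97M-V/def2-TZVP//B3LYP-D3(BJ)/def2-SVP in the gas phase. Enthalpy brings a barrier of 34.6 kcal/mol in enthalpy above the reactant at its lowest located minimum at ωB97M-V/def2-TZVP//B3LYP-D3(BJ)/def2-SVP in the gas phase. For free energy the optimised structures yield a barrier of 34.9 kcal/mol in free energy (harmonic, 1 atm) above the reactant at its lowest located minimum at ωB97M-V/def2-TZVP//B3LYP-D3(BJ)/def2-SVP in the gas phase. Treating the low modes differently leaves a barrier of 34.9 kcal/mol in free energy (low modes after Grimme, 1 atm) above the reactant at its lowest located minimum at ωB97M-V/def2-TZVP//B3LYP-D3(BJ)/def2-SVP in the gas phase.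

A standard state says at which concentration or pressure of each species a free energy is counted. Switching that reference brings a barrier of 34.9 kcal/mol in free energy (harmonic, 1 M) above the reactant at its lowest located minimum at ωB97M-V/def2-TZVP//B3LYP-D3(BJ)/def2-SVP in the gas phase. With both changes comes a barrier of 34.9 kcal/mol in free energy (low modes after Grimme, 1 M) above the reactant at its lowest located minimum at ωB97M-V/def2-TZVP//B3LYP-D3(BJ)/def2-SVP in the gas phase.

Now the geometries stay put and the level changes. With the saddle point and the minima on both sides kept as optimised at B3LYP-D3(BJ)/def2-SVP, the barrier in electronic energy above the reactant at its lowest located minimum in the gas phase comes to 31.8 kcal/mol at B3LYP-D3(BJ)/def2-SVP, 31.8 kcal/mol at B3LYP/6-31G(d), 36.1 kcal/mol at ωB97X-D/def2-TZVP and 36.7 kcal/mol at ωB97M-V/def2-TZVP. Then the shifts, one level at a time. Set against B3LYP-D3(BJ)/def2-SVP, B3LYP/6-31G(d)//B3LYP-D3(BJ)/def2-SVP moves the barrier, counted from the reactant at its lowest located minimum, by 0.0 kcal/mol, which counts as about the same, both in electronic energy in the gas phase. Next, set against B3LYP-D3(BJ)/def2-SVP, ωB97X-D/def2-TZVP//B3LYP-D3(BJ)/def2-SVP raises the barrier, counted from the reactant at its lowest located minimum, by 4.3 kcal/mol, both in electronic energy in the gas phase.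

Last, where the step leads. The path shows a -10.8 kcal/mol reaction energy in electronic energy between the minima at the two ends of the path at B3LYP-D3(BJ)/def2-SVP in the gas phase. The path also has a -12.3 kcal/mol reaction energy in electronic energy between the minima at the two ends of the path at ωB97M-V/def2-TZVP//B3LYP-D3(BJ)/def2-SVP in the gas phase. The molecules give a -13.3 kcal/mol reaction energy in electronic energy between the separate, relaxed molecules of the two sides at ωB97M-V/def2-TZVP//B3LYP-D3(BJ)/def2-SVP in the gas phase. The blind forecast of -15.0 kcal/mol for the reaction energy in electronic energy between the separate, relaxed molecules of the two sides at ωB97M-V/def2-TZVP//B3LYP-D3(BJ)/def2-SVP in the gas phase lies 1.7 kcal/mol under the calculated value and counts as a hit.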